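`COC(=O)c1cccc([C:2]2=[CH:10][C:5](=[O:4])[C:7](=[O:9])[O:6]2)c1`

At what point on its path does the saddle point of the step drawn here lie, and where does that point stand among the steps of its class?

The groups on the reacting atoms can be read off the drawing. C2 carries an aryl group, a benzene ring with a methyl ester group meta to C2, and C2 is also bonded to O6 and doubly bonded to C10. C10 carries one hydrogen and no other group. C5 and C7 are both carbonyl carbons, C5 with O4 and C7 with O9, and they are bonded to each other. C7 is also bonded to O6. The reaction as drawn is `COC(=O)c1cccc([C:2]2=[CH:10][C:5](=[O:4])[C:7](=[O:9])[O:6]2)c1>>COC(=O)c1cccc([C:2]([CH:10]=[C:5]=[O:4])=[O:6])c1.[C-:7]#[O+:9]`. As drawn, from left to right, this step is a loss of carbon monoxide from a furan-2,3-dione to an alpha-oxoketene.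

The reactant holds a five-membered ring of four carbons and one oxygen. The aryl group stands outside that ring, and the methyl ester group on it changes none of its bonds from left to right. Two bonds break, O6-C7 and C7-C5, and both are bonds of C7. No new bond forms between atoms that are apart in the reactant. The atoms of the ring and its carbonyl oxygens divide between two products: C7 and O9 in one, C2, C10, C5, O4 and O6 in the other. C7 starts between O6 and C5, with O9 as its carbonyl oxygen, and ends bonded to O9 alone, as carbon monoxide, `[C-:7]#[O+:9]`. C7-O9 rises to a triple bond. O6 starts between C2 and C7 in the ring and ends bonded to C2 alone. O6-C2 rises to a double bond, and C2 is now a ketone carbon between the aryl group and C10. C10-C2 drops to a single bond. C5-C10 rises to a double bond, and C5 is now the central carbon of the ketene. C5-O4 is drawn double on both sides. The open chain of the other product, `COC(=O)c1cccc([C:2](=[O:6])[CH:10]=[C:5]=[O:4])c1`, runs from C2 through C10 and C5 to O4, with the hydrogen still on C10 and the aryl group still on C2.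

How far a bond has come means the share that it has made of its change in Wiberg bond order between the path's two ends; energies are electronic, at B3LYP-D3(BJ)/def2-SVP, in the gas phase, counted from the minimum at the reactant end of the path. 28.0 kcal/mol up to the saddle point, +18.7 kcal/mol from end to end of the path. At the saddle point O6-C7 measures 2.07 Å (bond order 0.25) and C7-C5 measures 2.07 Å (bond order 0.36). At the saddle point the two breaking bonds have come 67% of their way on the mean; its class, 158 steps computed alike, has a median of 69%, with eight of ten from 65% to 74%: this step lies inside that span. These steps split at their median reaction energy, +18.8 kcal/mol: the less uphill half has its saddle points at a median of 67%, the other half at 72%: in this class the bonds have come less far at the saddle points of the less uphill steps; this step is of the less uphill half. Three classes, computed alike and ordered by their median reaction energies, each with that median and, behind it, the median of how far the bonds have come at its saddle points: a 1,3-dipolar cycloaddition of a nitrile oxide to an alkene, 1,461 steps: -34.6 kcal/mol, 26%; a 1,3-dipolar cycloaddition of an azimine to an alkene, 45 steps: -26.9 kcal/mol, 39%; this step's class, 158 steps: +18.8 kcal/mol, 69%. Of every 100 steps of this step's class 78 have the bond in O6-C7's place further along at the saddle point, 0 the one in C7-C5's place, and in 22 the two are level or no call can be made; in this step O6-C7 is the further along. On a next step of this step's class allow for 5 points to either side of the class's median: eight of ten or more of its steps lie within that; less far the less uphill that next step is. At the more reliable ωB97M-V/def2-TZVP the median reaction energy for the 1,3-dipolar cycloaddition of a nitrile oxide to an alkene would be about -45 kcal/mol in place of -34.6 kcal/mol.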